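`c1n[cH:6][c:7](O[CH3:3])[nH]1`

Two bonds to deal with: C3-H3 breaks and C6-H3 forms. I write the whole step down to keep the labels straight: `c1n[cH:6][c:7](O[CH3:3])[nH]1>>C1=N[CH2:6][C:7](=[O+][CH2-:3])N1`.

The reactant is `[CH3:3]O[c:7]1[cH:6]nc[nH]1`. I read it off. C3 is the methyl carbon of the methoxy group. It hangs on the oxygen, and the oxygen hangs on C7, a ring carbon. C6 is the ring carbon beside C7, and it already carries one hydrogen of its own. H3 leaves the methyl group and lands on C6.

Now the product, `[CH2-:3][O+]=[C:7]1[CH2:6]N=CN1`. C6 has become a methylene carbon of the ring. C3 is left as a methylene end with a formal negative charge. The oxygen is drawn with a formal positive charge and a double bond to C7. C7-C6 drops to a single bond. Good, the bookkeeping closes.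

What does the hydrogen travel through? I count the reacting atoms at the saddle point: H3, C3, the oxygen, C7, C6. They form a ring of five atoms there.

The saddle point and the minima on both sides were optimised at B3LYP-D3(BJ)/def2-SVP. The other levels are single points on those geometries. As for the convention, energies are given in electronic energy at B3LYP-D3(BJ)/def2-SVP in the gas phase, unless something else is named, and a barrier is counted from the minimum at the reactant end of the path.

My questions are these. How much does the barrier move when the dispersion term goes? How much does it move at the level with another functional and another basis set? How high is it at each level?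

I take the shifts one by one. On the dispersion term the calculation says that at B3LYP-D3(BJ)/def2-SVP, in electronic energy, the D3(BJ) dispersion term moves the barrier, counted from the minimum at the reactant end of the path, by 0.6 kcal/mol, which counts as about the same. Next comes the change of level, and the calculation finds that going from B3LYP-D3(BJ)/def2-SVP to M06-2X/def2-TZVP//B3LYP-D3(BJ)/def2-SVP, in electronic energy in the gas phase, raises the barrier, counted from the minimum at the reactant end of the path, by 6.2 kcal/mol.

Now the barriers themselves, which the calculation gives in full: on the geometries optimised at B3LYP-D3(BJ)/def2-SVP, the saddle point's and those of the minima on both sides, the barrier in electronic energy above the minimum at the reactant end of the path in the gas phase comes to 69.4 kcal/mol at B3LYP-D3(BJ)/def2-SVP, 70.0 kcal/mol at B3LYP/def2-SVP and 75.5 kcal/mol at M06-2X/def2-TZVP.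

The reaction energies get their own turn, level after level. At the geometry's own level the calculation gives a 65.1 kcal/mol reaction energy in electronic energy between the minima at the two ends of the path at B3LYP-D3(BJ)/def2-SVP in the gas phase. With the dispersion term left out it gives a 65.5 kcal/mol reaction energy in electronic energy between the minima at the two ends of the path at B3LYP/def2-SVP//B3LYP-D3(BJ)/def2-SVP in the gas phase. For the remaining level it gives a 71.8 kcal/mol reaction energy in electronic energy between the minima at the two ends of the path at M06-2X/def2-TZVP//B3LYP-D3(BJ)/def2-SVP in the gas phase.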